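On seeing the structures, the forecaster thought of a fragmentation squeezed into a small ring. Let us put the reactant on the board, `C[CH:7](C)[C:8](O)(O)[CH:2]=O`, and follow that thought. C7 carries two methyl groups and H7. Next to it sits C8 with its two hydroxyl groups, and C8 is bonded to the aldehyde carbon C2. On the product side we have `C[C:7](C)=[C:8](O)O` and `O=[CH2:2]`. So H7 has to leave C7 and arrive on C2, the bond C8-C2 breaks, and C8-C7 rises to a double bond. The reacting atoms H7, C7, C8 and C2 close a ring of four atoms.

The forecaster reasoned that a hydrogen handed to the aldehyde carbon in so tight a ring should cost a great deal of energy. It reasoned that the two hydroxyl groups on C8 would feed electron density toward the emerging double bond, and that the methyl groups on C7 would steady that carbon as its hydrogen leaves. The forecaster pictured the migrating hydrogen as hydride-like, moving toward a carbon that the carbonyl oxygen would make receptive. These helpers were expected to soften the barrier, but the forecaster judged that the geometry of the small ring would still set its height. As to the geometry, the forecaster expected a markedly stretched bond between C8 and C2 and an intermediate distance for the new bond from C2 to H7. The forecaster concluded that bond breaking and hydrogen transfer would both be about midway, and that the transition state would therefore be central.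

Now we turn to the optimised saddle point and go through the ring bond by bond. We begin with the hydrogen on its way to the aldehyde carbon, where the calculation has C2-H7 at 1.23 Å at the transition state. The forecast of 1.40 Å for C2-H7 is 0.17 Å longer than the calculated value. For reference, the finished formaldehyde shows C2-H7 at 1.11 Å at the product end of the path. The bond that H7 is giving up starts with C7-H7 at 1.10 Å at the reactant end of the path, and the saddle point shows C7-H7 at 1.68 Å at the transition state.

Next we look at the carbon-carbon bond that has to go. The starting structure has C8-C2 at 1.54 Å at the reactant end of the path, and at the top of the path we find C8-C2 at 1.63 Å at the transition state. On this distance, the forecast of 2.10 Å for C8-C2 is 0.47 Å longer than the calculated value.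

How far has each bond come? A word on definitions before we answer: bond orders are Wiberg bond orders in the IAO basis and charges are IAO charges, at B3LYP-D3(BJ)/def2-SVP. For the two bonds to hydrogen, C2-H7 has covered 71% of the way to its product bond order at the transition state, and C7-H7 has covered 76% of the way to its product bond order. For the carbon-carbon bond, C8-C2 has covered 19% of the way to its product bond order. Against the guess that both would be about midway, hydrogen transfer has gone further and the breaking of C8-C2 less far. In the sequence of events, along the path C2-H7 changes before C8-C2, and along the path C7-H7 changes before C8-C2. Over the whole ring, the three forming and breaking bonds have made 56% of their change in bond order on average at the transition state. Concerning the place of the saddle point on the path, the blind forecast that the transition state would be central holds: this is a central transition state.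

That leaves the height of the climb, and here we need our convention: unless something else is named, an energy here is an electronic energy at ωB97M-V/def2-TZVP on geometries from B3LYP-D3(BJ)/def2-SVP in the gas phase, and a barrier is counted from the minimum at the reactant end of the path. The computed path to the four-atom ring has a 64.6 kcal/mol barrier in electronic energy above the minimum at the reactant end of the path at ωB97M-V/def2-TZVP//B3LYP-D3(BJ)/def2-SVP in the gas phase. The blind forecast of 56.0 kcal/mol for the barrier in electronic energy above the minimum at the reactant end of the path at ωB97M-V/def2-TZVP//B3LYP-D3(BJ)/def2-SVP in the gas phase lies 8.6 kcal/mol under the calculated value.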